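`C[C:4](Cl)=[C:3]=O.FC(F)[CH:1]=[O:5]>>C[C@@:4]1(Cl)[C:3](=O)[O:5][C@H:1]1C(F)F`

`CO[C:4](C)=[C:3]=O.FC(F)[CH:1]=[O:5]>>CO[C@@:4]1(C)[C:3](=O)[O:5][C@@H:1]1C(F)F`

Read from left to right, both reactions drawn here are of one class: each is a [2+2] cycloaddition of a ketene with a carbonyl compound to a beta-lactone.

The chloro member and the methoxy member start from the same aldehyde, in which C1 carries a hydrogen and a difluoromethyl group and is double-bonded to O5. The partner of this aldehyde in each reaction is a ketene: C3 is double-bonded to the ketene oxygen and to C4, and C4 carries a methyl group. Two bonds form in each reaction, C4-C1 and C3-O5. The C4-C3 double bond drops to a single bond, and the C1-O5 double bond drops to a single bond. The one group that is changed sits on C4, an atom that gains a bond: the chloro member has a chlorine atom there, and the methoxy member has a methoxy group attached through its oxygen. Each product holds a four-membered ring of three carbons and one oxygen. Around this ring, C4 is bonded to C3, C3 to O5, O5 to C1, and C1 back to C4. In each product C3 is the lactone carbonyl carbon, and C4 is a ring carbon bearing the methyl group and the changed group.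

The barriers are told in electronic energy, in the gas phase; the energies at both levels rest on the geometries optimised at B3LYP-D3(BJ)/def2-SVP; which barrier is the lower is said only for gaps over 1.0 kcal/mol; either member's barrier starts from the separated molecules.

At B3LYP-D3(BJ)/def2-SVP the calculation gives 16.1 kcal/mol for the chloro member and 8.7 kcal/mol for the methoxy member; the gap is 7.4 kcal/mol, and the lower barrier is the methoxy member's.

The chloro member's barrier stands at 20.1 kcal/mol and the methoxy member's at 13.7 kcal/mol at ωB97M-V/def2-TZVP; the methoxy member's is the lower by 6.4 kcal/mol.

The change from B3LYP-D3(BJ)/def2-SVP to ωB97M-V/def2-TZVP moves the chloro member's barrier by +4.0 kcal/mol and the methoxy member's by +5.0 kcal/mol; the gap, the methoxy member's barrier less the chloro member's, goes from -7.4 kcal/mol to -6.4 kcal/mol: a move of 1.0 kcal/mol.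

For the 461 pairs counted in this class, which 357 reactions make up, the same change of level moves a barrier by 4.7 kcal/mol in the median and a pair's gap by 0.7 kcal/mol, sizes without sign; eight of ten gaps move by 1.5 kcal/mol or less; the order that is called at B3LYP-D3(BJ)/def2-SVP, in 338 pairs, stands at ωB97M-V/def2-TZVP in 306, is turned round in 4 and is too close to call in 28; this pair is among those counted.

When a further pair of the class is taken up, what the gap is at B3LYP-D3(BJ)/def2-SVP serves as the estimate at ωB97M-V/def2-TZVP, and 1.5 kcal/mol is what eight of ten keep within; the barriers themselves move at least twice as far: 4.7 kcal/mol in the median against 0.7 kcal/mol; the 1.5 kcal/mol comes from the spread of the gaps' moves and holds nothing of the error of either level.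

For this pair the gap's move is 1.0 kcal/mol: within the 1.5 kcal/mol of eight in ten; the order of the two holds, with the methoxy member the lower at B3LYP-D3(BJ)/def2-SVP as at ωB97M-V/def2-TZVP.

How often such an estimate holds was counted on some computed cases of the class; for further cases it may hold less often.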